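On seeing `C=[C:4]([C:2](C)=O)[CH:6](N)[NH2:1]`, the forecaster pictured the amino nitrogen N1 swinging from the aminal carbon C6 onto the ketone carbon C2. The drawn structures fix the bookkeeping. C2-N1 forms, C2-C4 breaks and C6-N1 breaks. The acetyl group ends up in `C[C:2]([NH2:1])=O`, and the remaining carbons are left as `C=[C:4]=[CH:6]N`, in which C4 is the middle carbon of the cumulated pair of double bonds. The four reacting atoms N1, C6, C4 and C2 close a ring of four at the transition state.

What would set the timing? The forecaster reasoned that the carbonyl oxygen on C2 could take up the incoming lone pair of N1, so that the attack on the ketone carbon should be the driving motion. The new bond to nitrogen was therefore expected to be partly formed at the saddle point. The forecaster thought that the second amino group on C6 would help to push N1 out.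

How high should the barrier be? The forecaster argued that a neutral amine adding to a ketone should be costly when a carbon-carbon bond has to be cleaved within the same small ring. It reasoned that the nascent cumulene would give little in return. It also reasoned that the help from the aminal nitrogen should keep the cost from being extreme.

Where on the path would the saddle point lie? The forecaster pictured the carbon-carbon bond as considerably stretched and the bond to nitrogen as partly made. The transition state was expected to be central.

Now the geometry. In the reactant the calculation gives C2-C4 measuring 1.52 Å at the reactant end of the path and C6-N1 measuring 1.47 Å. The saddle point shows lengths of 1.57 Å for C2-N1 and 1.61 Å for C2-C4 and 2.18 Å for C6-N1 at the transition state. In the amide product the calculation gives C2-N1 measuring 1.37 Å at the product end of the path.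

How far has each bond changed there? For what follows, charges are IAO charges and bond orders are Wiberg bond orders in the IAO basis, at B3LYP-D3(BJ)/def2-SVP. The calculation gives a C2-N1 bond order of 0.79 at the transition state and a C2-C4 bond order of 0.78. Of the two breaking bonds, the bond order of C2-C4 at the transition state, 0.78, is larger than that of C6-N1, 0.32. In terms of progress, C2-N1 has covered 65% of the way to its product bond order at the transition state, C2-C4 has covered 21% of the way to its product bond order, and C6-N1 has covered 68% of the way to its product bond order. Over the whole ring, on average the three forming and breaking bonds stand at 52% of their change in bond order.

What is the sequence? According to the calculation, the path has a single stage. Within it, along the path C2-N1 changes before C2-C4, and along the path C6-N1 changes before C2-C4.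

Do the charges shift on the way to the saddle point? At the attacking nitrogen the calculation gives N1 with a charge of -0.57 e at the reactant end of the path and then N1 with a charge of -0.54 e at the transition state. At the ketone carbon it gives C2 with a charge of 0.37 e at the reactant end of the path and then C2 with a charge of 0.38 e at the transition state.

What does the climb cost? A word on convention is needed here: barriers are counted from the minimum at the reactant end of the path; unless something else is named they are given in electronic energy, in the gas phase, at ωB97M-V/def2-TZVP//B3LYP-D3(BJ)/def2-SVP. The calculation gives a barrier of 54.8 kcal/mol in electronic energy above the minimum at the reactant end of the path at ωB97M-V/def2-TZVP//B3LYP-D3(BJ)/def2-SVP in the gas phase. For the step as a whole it gives a reaction energy of 14.1 kcal/mol in electronic energy between the minima at the two ends of the path at ωB97M-V/def2-TZVP//B3LYP-D3(BJ)/def2-SVP in the gas phase.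

The verdicts can be taken item by item. On the height of the climb: the blind forecast of 46.0 kcal/mol for the barrier in electronic energy above the minimum at the reactant end of the path at ωB97M-V/def2-TZVP//B3LYP-D3(BJ)/def2-SVP in the gas phase came out 8.8 kcal/mol too low. On the new bond to nitrogen: the blind forecast of 1.85 Å for C2-N1 at the transition state came out 0.28 Å too long. On the carbon-carbon bond: the forecast of 2.05 Å for C2-C4 came out 0.44 Å too long. On the place of the saddle point along the path: the blind forecast that the transition state would be central holds: the saddle point is central.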